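Student: What happens to the bonds in `CS[C:1]1=[CH:6][C@@:8]2(F)[C:4](=O)[O:9][C@@H:7]1[CH:5]=[CH:2]2>>O=[C:4]=[O:9].CS[c:1]1[cH:7][cH:5][cH:2][c:8](F)[cH:6]1`, and what barrier does the calculation give for it?

Tutor: Between atoms that start apart, no bond has to be made; the bonds that have to break are C8-C4 and C7-O9. As drawn, from left to right, this step is a retro-Diels-Alder loss of carbon dioxide from the bicyclic adduct of a 2-pyrone and an alkyne. In the reactant, C8 and C7 are the two bridgeheads, joined by three bridges of two atoms each. One bridge is the lactone unit of C4 and O9, with C4 bearing the carbonyl oxygen. The second is the double bond C6-C1, with a methylthio group on C1, and the third is the double bond C5-C2. C8 bears fluorine and C7 bears hydrogen. C8-C4 joins the fluorine-bearing bridgehead to the carbonyl carbon, and C7-O9 joins the other bridgehead to the ring oxygen. With both of these bonds broken, the lactone bridge leaves as carbon dioxide, in which O9-C4 gains double-bond character. New in the six remaining carbons is a benzene ring through C1, C6, C8, C2, C5 and C7, with fluorine on C8 and the methylthio group on C1, the two ring positions separated by C6.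

Geometries from B3LYP-D3(BJ)/def2-SVP; on them electronic energies in the gas phase, barriers from the reactant at its lowest located minimum. The barrier of this step: 21.0 kcal/mol at M06-2X/def2-TZVP; 20.8 kcal/mol at ωB97M-V/def2-TZVP; the move, -0.2 kcal/mol. Eight of ten of the 357 steps of its class computed alike show a move between -0.7 kcal/mol and -0.1 kcal/mol, with a median of -0.4 kcal/mol: this step lies inside that span. Take the barrier at M06-2X/def2-TZVP of a next step computed alike and add the median of its class; the barrier at ωB97M-V/def2-TZVP should lie within 0.3 kcal/mol of that: eight of ten or more of the counted steps lay inside. This step's own barriers, 21.0 kcal/mol at M06-2X/def2-TZVP and 20.8 kcal/mol at ωB97M-V/def2-TZVP, differ by 0.2 kcal/mol; once the median is added the distance is 0.2 kcal/mol (the sum: 20.6 kcal/mol): within the allowance. This step is one of the 357 steps counted.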